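Six atoms make up the ring in which the bonds change, and the drawn reaction carries their labels: `C/[CH:4]=[CH:7]/[CH:3]=[CH2:2].Clc1cccc(C[CH:6]=[O:8])c1>>C[C@@H:4]1[CH:7]=[CH:3][CH2:2][O:8][C@@H:6]1Cc1cccc(Cl)c1`. The step drawn here, read from left to right, is a hetero-Diels-Alder reaction of a diene with a heterodienophile. The diene supplies the chain C4, C7, C3, C2, with the methyl group on C4. The other partner supplies C6 and O8, with the chlorinated benzyl group on C6. C4-C6 forms and C2-O8 forms, and these two new bonds close the ring. C6-O8 drops to a single bond. C4-C7 and C3-C2 each drop to a single bond, and C7-C3 rises to a double bond. The calculated transition state holds these six reacting atoms in a ring and is endo.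

How high is the climb to that one saddle point? Which number does a chemist quote for it, and from which zero?

To begin with a single number: here the level is ωB97M-V/def2-TZVP//B3LYP-D3(BJ)/def2-SVP in the gas phase, energies are told in electronic energy and a barrier is measured from the separated molecules, save where something else is named. On that footing the calculation gives a 24.3 kcal/mol barrier at ωB97M-V/def2-TZVP//B3LYP-D3(BJ)/def2-SVP in the gas phase, in electronic energy, above the separated molecules. Zero-point energy comes next, with a 27.0 kcal/mol barrier at ωB97M-V/def2-TZVP//B3LYP-D3(BJ)/def2-SVP in the gas phase, in electronic energy with zero-point energy, above the separated molecules. Enthalpy brings a 25.7 kcal/mol barrier at ωB97M-V/def2-TZVP//B3LYP-D3(BJ)/def2-SVP in the gas phase, in enthalpy, above the separated molecules. The step to free energy brings a 42.1 kcal/mol barrier at ωB97M-V/def2-TZVP//B3LYP-D3(BJ)/def2-SVP in the gas phase, in free energy (harmonic, 1 atm), above the separated molecules.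

The treatment of low modes after Grimme gives each vibration an entropy between that of a harmonic oscillator and that of a free rotor, the softer the vibration the closer to the rotor, while zero-point energy and enthalpy stay harmonic. With this treatment the saddle point carries a 42.2 kcal/mol barrier at ωB97M-V/def2-TZVP//B3LYP-D3(BJ)/def2-SVP in the gas phase, in free energy (low modes after Grimme, 1 atm), above the separated molecules.

What does a change of standard state do to these free energies? The harmonic treatment now comes to a 40.2 kcal/mol barrier at ωB97M-V/def2-TZVP//B3LYP-D3(BJ)/def2-SVP in the gas phase, in free energy (harmonic, 1 M), above the separated molecules. The low-mode treatment comes to a 40.3 kcal/mol barrier at ωB97M-V/def2-TZVP//B3LYP-D3(BJ)/def2-SVP in the gas phase, in free energy (low modes after Grimme, 1 M), above the separated molecules.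

Where does the count start? Up to here it has started from the two molecules apart, yet the two partners also form a complex. Counted from the complex of the two partners the barrier in electronic energy at B3LYP-D3(BJ)/def2-SVP in the gas phase is 5.6 kcal/mol higher than counted from the separated molecules. One caution: in a basis of this size each partner borrows the other's basis functions once the two are close, which lowers the complex and the transition state by a few kcal/mol against the separated molecules (basis-set superposition). That complex stands at the reactant end of the path, and it makes a starting point of its own. Taken as the zero, it gives the saddle point a 27.8 kcal/mol barrier at ωB97M-V/def2-TZVP//B3LYP-D3(BJ)/def2-SVP in the gas phase, in electronic energy, above the complex of the two partners. The same zero in free energy gives a 33.8 kcal/mol barrier at ωB97M-V/def2-TZVP//B3LYP-D3(BJ)/def2-SVP in the gas phase, in free energy (harmonic, 1 M), above the complex of the two partners.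

Where does the step lead? The ring closure shows a reaction energy of -15.7 kcal/mol at B3LYP-D3(BJ)/def2-SVP in the gas phase, in electronic energy, between the minima at the two ends of the path. The step has a reaction energy of -17.4 kcal/mol at ωB97M-V/def2-TZVP//B3LYP-D3(BJ)/def2-SVP in the gas phase, in electronic energy, between the minima at the two ends of the path.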